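Student: In `COC(=O)[CH:5]=[N+:7]=[N-:3].FC(F)[C:9]#[CH:2]>>COC(=O)[C@@H:5]1[N:7]=[N:3][CH:2]=[C:9]1C(F)F`, which bonds change, and how high is the climb?

Tutor: Start with what has to be made. C5-C9 forms and N3-C2 forms: those are the two new bonds. Nothing has to be cut outright. C5-N7 drops to a single bond, and C9-C2, a triple bond on the left, stands as a double bond on the right. N7-N3 is drawn double on both sides.

Read the atoms one at a time. On the left, C5 carries a hydrogen and the ester group and is bonded to N7, which is bonded to N3; N7 carries the positive formal charge and N3 the negative one. In the other molecule, C2 carries a hydrogen and C9 carries the difluoromethyl group. On the right, C5 is joined to C9 and N3 to C2, so a ring of five atoms closes, running C5, N7, N3, C2, C9. C5 keeps its hydrogen and the ester group, C2 keeps its hydrogen, C9 keeps the difluoromethyl group, and N7 and N3 carry no formal charge on the right.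

The step drawn here, read from left to right, is a 1,3-dipolar cycloaddition of a diazo compound to an alkyne. The path runs in one stage.

Two conventions come next. Energies are given in electronic energy at B3LYP-D3(BJ)/def2-SVP in the gas phase, unless something else is named, and a barrier is counted from the complex of the two partners. Also, by bond order is meant the Wiberg bond order in the IAO basis.

The atoms to watch are the two pairs, C5 with C9 and N3 with C2. 2% into the stretch of the path in which the bonds change, the electronic energy at B3LYP-D3(BJ)/def2-SVP in the gas phase stands at 11.0 kcal/mol above the complex of the two partners; C5-C9 is 2.60 Å long (bond order 0.06), N3-C2 is 2.58 Å long (0.06).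

Where does the transition state lie? The transition state is reached at 35% of the stretch of the path in which the bonds change.

And how high does it stand? The climb to it is a 19.5 kcal/mol barrier in electronic energy above the complex of the two partners at B3LYP-D3(BJ)/def2-SVP in the gas phase, and beside it stands a 21.6 kcal/mol barrier in electronic energy above the complex of the two partners at ωB97M-V/def2-TZVP//B3LYP-D3(BJ)/def2-SVP in the gas phase. The reacting atoms C5, N7, N3, C2 and C9 form a ring of five atoms at the transition state, and it is s-trans: the carbonyl group on C5 has its oxygen on the side of its bond to C5 away from the double bond C5-N7.

How far have the two forming bonds come at that point? The two forming bonds have made 28% of their change in bond order at the transition state, on average: by that measure (under 40% early, over 60% late) it is early; where it lies on the way, in per cent of the stretch, is another measure.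

Look again at C5-C9 and N3-C2, this time near the close of the stretch. 99% into the stretch of the path in which the bonds change, the electronic energy at B3LYP-D3(BJ)/def2-SVP in the gas phase stands at 31.4 kcal/mol below the complex of the two partners; C5-C9 is 1.54 Å long (bond order 0.96), N3-C2 is 1.52 Å long (1.03). At 99% of that stretch the path is not yet at its end: the energy there lies 11.0 kcal/mol above the minimum at the product end of the path. Over the step, the calculation gives a reaction energy in electronic energy between the minima at the two ends of the path at B3LYP-D3(BJ)/def2-SVP in the gas phase that comes to -42.4 kcal/mol.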